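`COC(=O)[CH:3]=[N+:5]=[N-:6].Fc1cccc(C[C:7]#[CH:8])c1`

The single change between the two structures is the group on C3: a methoxycarbonyl group in `COC(=O)C=[N+]=[N-]` and an acetyl group in `CC(=O)C=[N+]=[N-]`. The partner is `[CH:8]#[C:7]Cc1cccc(F)c1` in both reactions, with a carbon-carbon triple bond between C7 and C8. For the methoxycarbonyl member, the reaction as drawn is `COC(=O)[CH:3]=[N+:5]=[N-:6].Fc1cccc(C[C:7]#[CH:8])c1>>COC(=O)[C@@H:3]1[N:5]=[N:6][CH:8]=[C:7]1Cc1cccc(F)c1`; for the acetyl member, it is `CC(=O)[CH:3]=[N+:5]=[N-:6].Fc1cccc(C[C:7]#[CH:8])c1>>CC(=O)[C@@H:3]1[N:5]=[N:6][CH:8]=[C:7]1Cc1cccc(F)c1`. Reading the labels, C3 bonds to C7 and N6 bonds to C8, so two bonds form and a five-membered ring closes through C3, N5, N6, C8 and C7. C3-N5 drops to a single bond, and C7-C8 becomes a double bond in the ring. The varied group stands directly on C3, an atom that receives one of the new bonds.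

What does replacing the acetyl group with the methoxycarbonyl group on this atom do to the barrier? Does the new bond at C3 respond at the transition state, or the one at the other end of the ring? Where does each reaction end?

What follows is electronic energy at ωB97M-V/def2-TZVP on geometries from B3LYP-D3(BJ)/def2-SVP in the gas phase, with each barrier counted from the complex of the two partners, wherever nothing else is named. For the two barriers, going from the acetyl member to the methoxycarbonyl member raises the barrier in electronic energy above the complex of the two partners at ωB97M-V/def2-TZVP//B3LYP-D3(BJ)/def2-SVP in the gas phase by 1.3 kcal/mol, from 24.5 kcal/mol to 25.8 kcal/mol.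

Now the two transition states. In each member the reacting atoms form a ring of five atoms, and the carbonyl group on C3 is s-trans, with its oxygen on the side of its bond to C3 away from the double bond C3-N5. By bond order is meant the Wiberg bond order in the IAO basis, at B3LYP-D3(BJ)/def2-SVP. The change stands on C3. The bond to ask about at the outset is C3-C7, and then N6-C8 at the other end of the forming ring: how long is each, and how far has each come? The two members are about the same in the C3-C7 distance, the N6-C8 distance, the share of its change in bond order that C3-C7 has made and the share of its change in bond order that N6-C8 has made, all at the transition state.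

Within each member, which of the two new bonds has come further? At the transition state of the acetyl member, C3-C7 and N6-C8 are about equally far along, and at the transition state of the methoxycarbonyl member, C3-C7 and N6-C8 are about equally far along. And where on the path does the saddle point lie? In the calculation, the transition state is early in both members.

Where does each path end? The reaction energy in electronic energy between the minima at the two ends of the path at ωB97M-V/def2-TZVP//B3LYP-D3(BJ)/def2-SVP in the gas phase for the methoxycarbonyl member, -41.4 kcal/mol, is higher than that for the acetyl member, -43.4 kcal/mol.

How far does the difference in barrier hang on the method? The computed values on the geometry's own footing include a barrier for the acetyl member of 21.6 kcal/mol in electronic energy above the complex of the two partners at B3LYP-D3(BJ)/def2-SVP in the gas phase. Beside it stands a barrier for the methoxycarbonyl member of 22.5 kcal/mol in electronic energy above the complex of the two partners at B3LYP-D3(BJ)/def2-SVP in the gas phase.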